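Take the bonds to be made and broken in `[H]/N=[CH:2]/[N:6](C)[C:3](O)=[O:4]>>[H]/N=[CH:2]/[O:4]/[C:3](O)=[N:6]/C`: C2-O4 has to form and N6-C2 has to break. A carbon-oxygen bond forms, a carbon-nitrogen bond breaks, a carbon-nitrogen single bond becomes a double bond and a carbon-oxygen double bond becomes a single bond: this pattern the step shares with the other members of its class, steps that start from one molecule, all from two public data sets, all recomputed alike. Of a structure only the changing bonds, and which of them have an atom in common, decide on membership; 10 non-hydrogen atoms is the largest member's size. What is the molecule on the left? It is an open-chain carbamic acid whose nitrogen N6 carries three groups: a methyl group, the carboxyl carbon C3 and the imine carbon C2. What does C2 hold? Besides its single bond to N6, it holds one hydrogen and a double bond to a nitrogen that bears a hydrogen of its own. C3 holds a hydroxyl group, a double bond to O4 and its single bond to N6. Which atoms react? C2, N6, C3 and O4 react, and at the saddle point they form a ring of four atoms. And C3? There N6-C3 rises to a double bond and C3-O4 drops to a single bond. What is new in the product? O4 now bridges C2 and C3, and N6 carries just its methyl group and a double bond to C3. Geometries from B3LYP-D3(BJ)/def2-SVP; on them electronic energies in the gas phase, barriers from the minimum at the reactant end of the path. This step's barrier is 62.9 kcal/mol at B3LYP-D3(BJ)/def2-SVP and 61.2 kcal/mol at ωB97M-V/def2-TZVP: it moves by -1.7 kcal/mol. The 122 steps of its class computed alike show -1.3 kcal/mol in the median for that change, eight of ten between -2.6 kcal/mol and +2.0 kcal/mol: this step lies inside that span. Here the allowance outweighs the class's median move, -1.3 kcal/mol; the barrier at ωB97M-V/def2-TZVP of a next step computed alike is estimated by its barrier at B3LYP-D3(BJ)/def2-SVP with the class's median added, give or take 3.3 kcal/mol: the sum lay that near in eight of ten or more of the steps counted. Left as it stands, this step's 62.9 kcal/mol at B3LYP-D3(BJ)/def2-SVP lies 1.7 kcal/mol from its barrier at ωB97M-V/def2-TZVP; the class's median added gives a sum of 61.6 kcal/mol, 0.4 kcal/mol away: within the allowance. The 122 steps counted include this step.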